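In the reaction `C1CC1[C:1](C1CC1)=[CH:9][CH2:2][N:8]=[N+:7]=[N-:6]>>C1CC1[C:1](C1CC1)([N:6]=[N+:7]=[N-:8])[CH:9]=[CH2:2]`, two cyclopropyl groups sit on C1, the alkene carbon that carries no hydrogen, and the azide group sits on C2, a methylene carbon joined to the alkene through C9. The step drawn here, read from left to right, is a [3,3]-sigmatropic shift of an allylic azide (Winstein rearrangement). The reactant has its carbon-carbon double bond between C9 and C1, with C9 carrying a single hydrogen, and its azide chain runs from C2 through N8 and N7 to the terminal nitrogen N6, which bears the formal negative charge. The new bond N6-C1 forms, and N8-C2 breaks. C2-C9 rises to a double bond, and C9-C1 drops to a single bond. In the product, C1 bears four substituents: the two cyclopropyl groups, N6 and the vinyl group made up of C9 and C2. The azide chain is attached through N6, and N8 is now the terminal nitrogen, with the formal negative charge on it. Each barrier stands above the reactant at its lowest located minimum; the barriers told here are electronic energies, all at B3LYP-D3(BJ)/def2-SVP; the structures are the gas-phase ones throughout, and a solvent model is laid on them in single-point calculations. In the gas phase this step's barrier is 24.0 kcal/mol; in a conductor-like polarizable continuum model of toluene it is 22.1 kcal/mol; the shift with the change of medium is -1.9 kcal/mol. Taking the 140 counted steps of the class together, the same change of medium shifts the barrier by -0.9 kcal/mol in the median, and by -1.4 kcal/mol to -0.4 kcal/mol in eight of ten; this step is one of the counted; it lies below that span. For a further step that belongs to this class, take 0.9 kcal/mol off its barrier in the gas phase to estimate the one in the conductor-like model of toluene, the margin being 0.5 kcal/mol, the span's greatest distance from the median; the margin is on the shift alone, not on how true the continuum model is; the margin of this class is larger than half of its median shift (0.5 kcal/mol against 0.9 kcal/mol): in eight of ten counted steps the barrier shifts the same way, by -1.4 kcal/mol at one end and -0.4 kcal/mol at the other. On the present step 24.0 kcal/mol less 0.9 kcal/mol comes out at 23.1 kcal/mol; the barrier computed in the conductor-like model of toluene is 22.1 kcal/mol, so that 1.0 kcal/mol lies between the two, outside the margin; had nothing been taken off, 1.9 kcal/mol would lie between the two.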